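`C/[N+:1]([CH2-:4])=[CH:8]/C#N.C1CC1[CH:5]=[CH2:9]`

As drawn, a cyano group sits on C8 and a methyl group on N1 of the ylide `C/[N+:1]([CH2-:4])=[CH:8]/C#N`, a cyclopropyl group sits on C5 of the alkene `C1CC1[CH:5]=[CH2:9]`, and the product is `C[N:1]1[CH2:4][CH2:9][C@H:5](C2CC2)[C@@H:8]1C#N`. The step drawn here, read from left to right, is a 1,3-dipolar cycloaddition of an azomethine ylide to an alkene.

In the ylide, N1 stands at the centre of a chain of three atoms, with C4 on one side and C8 on the other. N1 carries a formal positive charge, and C4, a methylene end, carries a formal negative charge. N1 is joined to C8 by a double bond and to C4 by a single bond, and its third substituent is the methyl group. C8 bears one hydrogen beside the cyano group, so the cyano carbon stands directly on a reacting atom. The triple bond of that group is drawn unchanged on both sides of the arrow.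

In the alkene, C5 and C9 are the two ends of the carbon-carbon double bond. C9 carries two hydrogens and no other group. C5 carries one hydrogen and the cyclopropyl group, attached through one ring carbon. The three-membered ring stands intact in the product as drawn.

Two bonds form, C8-C5 and C4-C9. Each joins one end of the chain of three atoms to one end of the alkene: C8, with its cyano group, goes to C5, with its cyclopropyl group, and the methylene carbon C4 goes to the methylene carbon C9. The two substituted carbons thus become neighbours in the product, and so do the two methylene carbons. C5-C9 drops to a single bond, and so does N1-C8. C4-N1 is drawn single in both the ylide and the product.

The product has a ring of five atoms, running N1, C4, C9, C5, C8 and back to N1. N1 keeps its methyl group and is drawn as a neutral nitrogen. C8 holds the cyano group and one hydrogen, and C5 holds the cyclopropyl group and one hydrogen; both are drawn as stereocentres. The open question for this exo transition state is how far C8-C5 and C4-C9 have come at its saddle point.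

At B3LYP-D3(BJ)/def2-SVP in the gas phase: electronic energies, counted from the complex of the two partners; a bond's progress is the share made of its change in Wiberg bond order between the path's two ends. The step has a barrier of 6.5 kcal/mol and a reaction energy of -48.9 kcal/mol. At the saddle point C8-C5 measures 2.64 Å (bond order 0.21) and C4-C9 measures 2.25 Å (bond order 0.34). At the saddle point the two forming bonds have come 28% of their way on the mean; its class, 258 steps computed alike, has a median of 27%, with eight of ten from 20% to 30%: this step lies inside that span. Of these steps the half with a reaction energy of -43.0 kcal/mol or under has its saddle points at a median of 26%, the other half at 27%: within a point of each other: in this class the two halves do not part; this step is of the more downhill half. Beside two other classes computed alike, from the most downhill on, each with its median reaction energy and the median of how far the bonds have come at its saddle points: this step's class, 258 steps: -43.0 kcal/mol, 27%; a [2+2] cycloaddition of two ketenes to a 4-alkylidene beta-lactone (the diketene type), 251 steps: -30.8 kcal/mol, 33%; an ester pyrolysis (syn elimination of an acid from a carboxylic or carbonic ester), 54 steps: +9.6 kcal/mol, 53%. Eight of ten or more of the steps of this step's class keep within 7 points of its median; allow for as much on a next step of the class. On the same geometries the more reliable ωB97M-V/def2-TZVP puts this step's reaction energy about 7 kcal/mol lower than B3LYP-D3(BJ)/def2-SVP does, which would make it about -56 kcal/mol. At ωB97M-V/def2-TZVP the median reaction energy for this step's class would be about -52 kcal/mol in place of -43.0 kcal/mol.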